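Exam question: how far does the barrier of this one step differ between levels of theory applied to a single set of optimised structures?

In `COCc1ccc([C:2]#[N+:8][S-:3])cc1.Cl[C:9]#[CH:4]>>COCc1ccc(-[c:2]2[n:8][s:3][c:9](Cl)[cH:4]2)cc1`, C2 carries a benzene ring with a methoxymethyl group para to it, and a triple bond links C2 to N8. N8 bears the formal positive charge, and S3, bonded to N8, bears the formal negative charge. In the other reactant, C9 carries the chlorine, C4 carries the hydrogen, and a triple bond links these two carbons. The new bonds are C2-C4, at the carbon with the hydrogen, and S3-C9, at the carbon with the chlorine. The product holds a five-membered ring of three carbons, one nitrogen and one sulfur, with the chlorine on the ring carbon next to sulfur.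

As drawn, from left to right, this step is a 1,3-dipolar cycloaddition of a nitrile sulfide to an alkyne.

The saddle point of this step and the minima on both sides were optimised at B3LYP-D3(BJ)/def2-SVP, the geometry's own level. M06-2X/def2-TZVP and PBE0-D3(BJ)/def2-SVP enter as single points on those geometries. What does the change to M06-2X/def2-TZVP do to the barrier? What does the change to PBE0-D3(BJ)/def2-SVP do to it? How high is the barrier at each of the three levels, and what reaction energy goes with each?

Barriers are counted from the separated molecules; unless something else is named they are given in electronic energy, in the gas phase, at B3LYP-D3(BJ)/def2-SVP.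

Take the first of the two changes. In electronic energy in the gas phase, the change from B3LYP-D3(BJ)/def2-SVP to M06-2X/def2-TZVP//B3LYP-D3(BJ)/def2-SVP raises the barrier, counted from the separated molecules, by 5.5 kcal/mol. The second change leads to the other single-point level. In electronic energy in the gas phase, the change from B3LYP-D3(BJ)/def2-SVP to PBE0-D3(BJ)/def2-SVP//B3LYP-D3(BJ)/def2-SVP moves the barrier, counted from the separated molecules, by 0.4 kcal/mol, which counts as about the same.

With the shifts stated, the barriers themselves come next. In the calculation, with the saddle point and the minima on both sides kept as optimised at B3LYP-D3(BJ)/def2-SVP, the barrier in electronic energy above the separated molecules in the gas phase comes to 8.6 kcal/mol at B3LYP-D3(BJ)/def2-SVP, 14.1 kcal/mol at M06-2X/def2-TZVP and 8.2 kcal/mol at PBE0-D3(BJ)/def2-SVP.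

The remaining question concerns the two ends of the step, the reactants as drawn and the product with its closed ring. The step comes out with a -83.9 kcal/mol reaction energy in electronic energy between the separate, relaxed molecules of the two sides at B3LYP-D3(BJ)/def2-SVP in the gas phase. Next comes a -83.2 kcal/mol reaction energy in electronic energy between the separate, relaxed molecules of the two sides at M06-2X/def2-TZVP//B3LYP-D3(BJ)/def2-SVP in the gas phase. The remaining value is a -93.8 kcal/mol reaction energy in electronic energy between the separate, relaxed molecules of the two sides at PBE0-D3(BJ)/def2-SVP//B3LYP-D3(BJ)/def2-SVP in the gas phase.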